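`C1CC1/[CH:4]=[CH:7]/[CH:9]=[CH2:5].N#C[C:3]#[C:6]C#N`

Six reacting atoms make up the ring at the saddle point, C5, C9, C7, C4, C6 and C3, and this is the reaction they belong to: `C1CC1/[CH:4]=[CH:7]/[CH:9]=[CH2:5].N#C[C:3]#[C:6]C#N>>N#C[C:3]1=[C:6](C#N)[C@H:4](C2CC2)[CH:7]=[CH:9][CH2:5]1`. The step drawn here, read from left to right, is a Diels-Alder reaction with an alkyne as the dienophile.

Reading the drawing: C5 is the methylene end of the chain, and C4 is the other end, the one carrying the cyclopropyl group. C3 and C6 are the two alkyne carbons, each with a cyano group. Two bonds form, C5-C3 and C4-C6. C5-C9 and C7-C4 drop to a single bond, while C9-C7 rises to a double bond. C3-C6 is drawn triple on the left and double on the right. The product is a six-membered ring with a cyano group on each of C3 and C6.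

Note to self on the structures: the saddle point and the minima on both sides were optimised at B3LYP-D3(BJ)/def2-SVP, and every other level below is a single point on those geometries. Open questions: how high is the barrier at the geometry's own level, what does each other level give for this one saddle point, and how far apart do the numbers lie?

The level is B3LYP-D3(BJ)/def2-SVP in the gas phase, the energies are given in electronic energy and a barrier is counted from the separated molecules, unless something else is named. The saddle point of this step carries an 8.5 kcal/mol barrier in electronic energy above the separated molecules at B3LYP-D3(BJ)/def2-SVP in the gas phase. Taking the single points one at a time, the opening one has a 6.9 kcal/mol barrier in electronic energy above the separated molecules at PBE0-D3(BJ)/def2-SVP//B3LYP-D3(BJ)/def2-SVP in the gas phase. The next one has an 11.7 kcal/mol barrier in electronic energy above the separated molecules at M06-2X/6-311+G(d,p)//B3LYP-D3(BJ)/def2-SVP in the gas phase. The remaining one has a 14.4 kcal/mol barrier in electronic energy above the separated molecules at ωB97X-D/def2-TZVP//B3LYP-D3(BJ)/def2-SVP in the gas phase.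

Now the product end of the step. The calculation finds a reaction energy of -64.7 kcal/mol in electronic energy between the separate, relaxed molecules of the two sides at B3LYP-D3(BJ)/def2-SVP in the gas phase. Next comes a reaction energy of -75.6 kcal/mol in electronic energy between the separate, relaxed molecules of the two sides at PBE0-D3(BJ)/def2-SVP//B3LYP-D3(BJ)/def2-SVP in the gas phase. Then there is a reaction energy of -67.6 kcal/mol in electronic energy between the separate, relaxed molecules of the two sides at M06-2X/6-311+G(d,p)//B3LYP-D3(BJ)/def2-SVP in the gas phase. The set closes with a reaction energy of -68.2 kcal/mol in electronic energy between the separate, relaxed molecules of the two sides at ωB97X-D/def2-TZVP//B3LYP-D3(BJ)/def2-SVP in the gas phase.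

How far does each barrier sit from the one at the geometry's own level? Keeping the same order of levels, in electronic energy in the gas phase, the change from B3LYP-D3(BJ)/def2-SVP to PBE0-D3(BJ)/def2-SVP//B3LYP-D3(BJ)/def2-SVP lowers the barrier, counted from the separated molecules, by 1.6 kcal/mol. For the second single point, in electronic energy in the gas phase, the change from B3LYP-D3(BJ)/def2-SVP to M06-2X/6-311+G(d,p)//B3LYP-D3(BJ)/def2-SVP raises the barrier, counted from the separated molecules, by 3.2 kcal/mol. And for the third, in electronic energy in the gas phase, the change from B3LYP-D3(BJ)/def2-SVP to ωB97X-D/def2-TZVP//B3LYP-D3(BJ)/def2-SVP raises the barrier, counted from the separated molecules, by 5.9 kcal/mol.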